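`Fc1ccccc1[C:5]#[N+:9][S-:3].C[CH:8]=[CH2:7]`

What can be read off the drawings before any number is asked for? Both reactions start from the same molecule, `Fc1ccccc1[C:5]#[N+:9][S-:3]`, with carbon C5 at one end of its chain, sulfur S3 at the other and N9 between them. Each meets an alkene whose carbons are C7, the methylene end, and C8, the end that carries a group. C5-C7 forms at one end, S3-C8 forms at the other, and a ring closes. The one change sits directly on C8, an atom that takes on a new bond: the methyl member brings `[CH2:7]=[CH:8]C`, the formyl member `C=CC=O`.

What should that change do? The forecaster reasoned that the sulfur end would bring a filled orbital to the empty orbital of the alkene. It reasoned that the formyl group should pull that empty orbital down, while the methyl group should raise it. The forecaster expected the formyl member to have the lower barrier, and it guessed how wide the gap would be.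

The level is ωB97M-V/def2-TZVP//B3LYP-D3(BJ)/def2-SVP in the gas phase and the energies are given in electronic energy, unless something else is named; a barrier is counted from the separated molecules. On the order of the two members, the blind forecast that the formyl member would have the lower barrier holds: the barrier in electronic energy above the separated molecules at ωB97M-V/def2-TZVP//B3LYP-D3(BJ)/def2-SVP in the gas phase for the formyl member, 5.7 kcal/mol, is lower than that for the methyl member, 9.6 kcal/mol. In the calculation, the barrier in electronic energy above the separated molecules at ωB97M-V/def2-TZVP//B3LYP-D3(BJ)/def2-SVP in the gas phase of the formyl member lies 3.9 kcal/mol below that of the methyl member. The blind forecast of 3.5 kcal/mol for the gap by which the formyl member would lie below the other, both barriers taken in electronic energy above the separated molecules at ωB97M-V/def2-TZVP//B3LYP-D3(BJ)/def2-SVP in the gas phase, came out 0.4 kcal/mol too small, which counts as a hit. Does the ordering hang on the method used for the energies? The barrier in electronic energy above the separated molecules at B3LYP-D3(BJ)/def2-SVP in the gas phase for the methyl member, 5.4 kcal/mol, is higher than that for the formyl member, 0.7 kcal/mol.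

What has to be known next is how the two transition states are built: where each bond stands and where charge sits. Charges are IAO charges and bond orders are Wiberg bond orders in the IAO basis, at B3LYP-D3(BJ)/def2-SVP. The group stands on C8. The bond to ask about is S3-C8. How long is it at the saddle point? S3-C8 at the transition state of the formyl member, 2.82 Å, is longer than that bond at the transition state of the methyl member, 2.78 Å. And C5-C7, the other new bond, at the end of the alkene that carries no group? The two members are about the same in the C5-C7 distance and the charge on C5, all at the transition state. Where on the path do these saddle points stand? The transition state is early in both members. Where does the step end, once the ring is shut? The reaction energy in electronic energy between the separate, relaxed molecules of the two sides at ωB97M-V/def2-TZVP//B3LYP-D3(BJ)/def2-SVP in the gas phase for the methyl member, -53.3 kcal/mol, is lower than that for the formyl member, -51.5 kcal/mol.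

That leaves the charges on the atoms that meet at the saddle point. On C8, which bears the varied group, the charge on C8 at the transition state of the formyl member, -0.18 e, is more negative than that at the transition state of the methyl member, -0.10 e. At the methylene carbon, the charge on C7 at the transition state of the methyl member, -0.32 e, is more negative than that at the transition state of the formyl member, -0.28 e. Does the sulfur differ as well? The charge on S3 at the transition state of the methyl member, 0.03 e, is more negative than that at the transition state of the formyl member, 0.09 e. Does the charge on S3 at the transition state go along with the barrier in this pair? In this pair the lower barrier in electronic energy above the separated molecules at ωB97M-V/def2-TZVP//B3LYP-D3(BJ)/def2-SVP in the gas phase goes with the more positive charge on S3 at the transition state.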